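The question: which bonds change in `[CH:2]#[N+:4][O-:5].CC[C:9](C(C)(C)C)=[O:8]>>CC[C@@:9]1(C(C)(C)C)[O:5][N:4]=[CH:2][O:8]1`, how far have they come at the transition state, and how high is the barrier? Partner A is `[CH:2]#[N+:4][O-:5]`, which bears C2, N4 and O5, and partner B is `CC[C:9](=[O:8])C(C)(C)C`, which bears O8 and C9. Their frontier orbitals open the answer. Partner A has the HOMO of partner A at -7.5 eV at B3LYP-D3(BJ)/def2-SVP and the LUMO of partner A at 0.3 eV at B3LYP-D3(BJ)/def2-SVP. Partner B has the HOMO of partner B at -6.6 eV at B3LYP-D3(BJ)/def2-SVP and the LUMO of partner B at -0.4 eV at B3LYP-D3(BJ)/def2-SVP. Which partner gives electrons to which? Pairing the occupied orbital of each partner with the empty orbital of the other gives two gaps to compare. The gap from the HOMO of partner A to the LUMO of partner B at B3LYP-D3(BJ)/def2-SVP, 7.1 eV, and the gap from the HOMO of partner B to the LUMO of partner A at B3LYP-D3(BJ)/def2-SVP, 7.0 eV, are about the same.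

The step drawn here, read from left to right, is a 1,3-dipolar cycloaddition of a nitrile oxide to a carbonyl group.

Now the structures. Two bonds must form: C2-O8 joins the carbon of partner A to the oxygen of partner B, and O5-C9 joins the oxygen of partner A to the carbon of partner B. O8-C9 drops to a single bond. C2-N4 is drawn triple in partner A and double in the product. The product ring has five atoms. C2 carries one hydrogen, while C9 carries an ethyl group and a tert-butyl group and becomes a ring carbon with both groups still on it. This leaves three open points. Do the bonds change in one stage or in several? How long are the new bonds at the saddle point? Does charge pass between the partners there?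

The bond orders are of Wiberg's kind, in the IAO basis and the charges are IAO charges, at B3LYP-D3(BJ)/def2-SVP. The optimised transition state has C2-O8 at 1.91 Å and O5-C9 at 2.24 Å at the transition state. The product has C2-O8 measuring 1.34 Å at the product end of the path and O5-C9 measuring 1.45 Å. How strong are the new contacts at the saddle point? The bond order of O5-C9 at the transition state, 0.25, is smaller than that of C2-O8, 0.35. The bonds of the starting molecules show a C2-N4 bond order of 2.17 at the transition state, an O8-C9 bond order of 1.53 and an N4-O5 bond order of 1.33. For the charge, the calculation finds a net charge of 0.00 e on partner A at the transition state and a net charge of 0.00 e on partner B at the transition state.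

Where between reactant and product does this point lie? The two forming bonds have made 30% of their change in bond order on average at the transition state. The transition state is early, and along the path the bonds change in one stage.

How high is the climb to it? Energies are given in electronic energy at ωB97M-V/def2-TZVP//B3LYP-D3(BJ)/def2-SVP in the gas phase and a barrier is counted from the complex of the two partners, unless something else is named. The calculation gives a barrier of 20.3 kcal/mol at ωB97M-V/def2-TZVP//B3LYP-D3(BJ)/def2-SVP in the gas phase, in electronic energy, above the complex of the two partners. What does it cost to bend each partner into shape? The electronic distortion energy of partner B at B3LYP-D3(BJ)/def2-SVP in the gas phase, 5.6 kcal/mol, is smaller than that of partner A, 26.3 kcal/mol. The 26.3 kcal/mol of electronic energy to distort partner A, the 5.6 kcal/mol of electronic energy to distort partner B and the electronic interaction energy of -19.9 kcal/mol between them add up to the barrier of 12.0 kcal/mol in electronic energy above the separated molecules at B3LYP-D3(BJ)/def2-SVP in the gas phase. Where does the step end? The path closes with a reaction energy of -33.4 kcal/mol at ωB97M-V/def2-TZVP//B3LYP-D3(BJ)/def2-SVP in the gas phase, in electronic energy, between the minima at the two ends of the path.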